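I start with what is drawn. The reactant is `Nc1c[nH]c(=O)[nH]1`, a five-membered ring. With labels it is `N[c:9]1[nH]c(=O)[nH:2][cH:1]1`. C9 carries the amino group and sits next to a ring nitrogen that bears a hydrogen. C1 is the neighbouring ring carbon. It carries H1 and is bonded to N2, which also bears a hydrogen. The carbonyl carbon lies between the two ring nitrogens, away from C1 and C9.

Now the product, `N[C@H:9]1NC(=O)[NH+:2]=[C-:1]1`. H1 has moved. C1-H1 breaks. C9-H1 forms. C9 now has four single bonds, and it is a stereocentre. C1 is drawn with a negative formal charge and N2 with a positive one. C9-C1 drops to a single bond. C1-N2 rises to a double bond. The three reacting atoms C1, C9 and H1 make a three-membered ring at the transition state.

What would one expect from this alone? The forecaster reasoned that the charge-separated product should be poorly stabilised and should lie above the reactant. It reasoned that losing the ring's cyclic conjugation would cost further energy. The forecaster held that a hydrogen bridging two adjacent carbons in a tight triangle should be expensive, because it could bond well to neither carbon at once. From this it expected a costly barrier. The forecaster argued that the transition state should be late, since the step was thought to run against the energy. It inferred that C1-H1 would be largely severed while C9-H1 was still forming, so that C1-H1 would change before C9-H1. The forecaster expected a single stage with nothing in between.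

Now I walk the path. I fix my conventions: energies are given in electronic energy at B3LYP-D3(BJ)/def2-SVP in the gas phase, unless something else is named, and a barrier is counted from the minimum at the reactant end of the path. Also, by bond order is meant the Wiberg bond order in the IAO basis, by charge the IAO charge.

I look at H1 near the reactant end and ask which carbon holds it. The calculation gives that at 4% of the stretch of the path in which the bonds change the electronic energy at B3LYP-D3(BJ)/def2-SVP in the gas phase is 29.8 kcal/mol above the minimum at the reactant end of the path, with C9-H1 at 1.81 Å (bond order 0.05), C1-H1 at 1.13 Å (0.88).

Next question: where is the top? The calculation places it so that the transition state comes at 52% of the stretch of the path in which the bonds change. On the position: the blind forecast that the transition state would be late does not hold: judged by how far the bond changes have come, the transition state is central.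

How high is that top? The calculation gives a barrier of 56.8 kcal/mol in electronic energy above the minimum at the reactant end of the path at B3LYP-D3(BJ)/def2-SVP in the gas phase. Beside it stands a barrier of 53.4 kcal/mol in electronic energy above the minimum at the reactant end of the path at ωB97M-V/def2-TZVP//B3LYP-D3(BJ)/def2-SVP in the gas phase. On the height: the blind forecast of 62.0 kcal/mol for the barrier in electronic energy above the minimum at the reactant end of the path at B3LYP-D3(BJ)/def2-SVP in the gas phase came out 5.2 kcal/mol too high.

Now the two bonds to H1. The calculation gives that C1-H1 is half changed at 44% of the stretch of the path in which the bonds change, and that C9-H1 is half changed at 48% of that stretch. On the sequence: the blind forecast that C1-H1 would change before C9-H1 along the path stays open: the calculation does not settle it.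

I move to the product end and again ask where H1 stands between the two carbons. The calculation gives that at 94% of the stretch of the path in which the bonds change the electronic energy at B3LYP-D3(BJ)/def2-SVP in the gas phase is 47.6 kcal/mol above the minimum at the reactant end of the path, with C9-H1 at 1.13 Å (bond order 0.84), C1-H1 at 1.88 Å (0.06).

One thing is left, the form of the path as a whole: the blind forecast that the path would run in one stage holds: the path runs in one stage.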